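On seeing `[H]/N=[CH:2]\[C:5](=C)[N:1]=[CH2:6]` beside `[H]/N=[CH:2]\[N+:1](=[CH2:6])[C-:5]=C`, the forecaster pictured a migration of the iminomethyl carbon C2 from the vinylic carbon C5 to the neighbouring nitrogen N1. As drawn, C2-N1 forms and C5-C2 breaks. The three reacting atoms C2, C5 and N1 make up a triangle, and the group on C2 travels with it. In the product as drawn, N1 carries a formal positive charge and is bonded to C6, C2 and C5, while C5 carries a formal negative charge and keeps its terminal methylene group.

The forecaster reasoned that N1 would capture the migrating carbon with its lone pair. It reasoned that C5 would keep the electron pair of the broken bond and would end as a carbanion with only weak support from the adjacent positive nitrogen. The conjugated chain of the reactant was expected to be lost along the way. The forecaster concluded that the product should lie well above the reactant, and that the transition state should therefore look like the product. In the forecaster's view, a migration without substituents to take up charge would demand a great deal of electronic reorganisation. The forecaster argued that the separated charges of the product would add to the cost of the climb in the gas phase. For the triangle it expected both partial bonds to be stretched beyond ordinary single bonds. The forming bond was expected to be the shorter of the two, since the forecaster thought the saddle point would come late.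

The geometry is the natural place to begin. In the optimised structures the migrating carbon starts with C5-C2 at 1.49 Å at the reactant end of the path and ends with C2-N1 at 1.46 Å at the product end of the path. These are the two reference lengths for the partial bonds of the triangle. At the saddle point, the new bond is found as C2-N1 at 1.63 Å at the transition state. The forecast of 1.70 Å for C2-N1 was 0.07 Å too long, which counts as a hit. The old bond of the migrating carbon appears as C5-C2 at 1.85 Å. Regarding this second edge of the triangle, the forecast of 1.95 Å for C5-C2 was 0.10 Å too long, which counts as a hit.

Lengths alone do not say how much bonding remains, and a further measure is needed; by bond order is meant the Wiberg bond order in the IAO basis, by charge the IAO charge, at B3LYP-D3(BJ)/def2-SVP. The saddle point shows a C2-N1 bond order of 0.64 at the transition state and a C5-C2 bond order of 0.45. The neighbouring imine bond takes part as well, with a C6-N1 bond order of 1.60. Set against the two ends of the path, C2-N1 has covered 67% of the way to its product bond order, and C5-C2 has covered 57% of the way to its product bond order. Over both bonds, on average the two forming and breaking bonds stand at 62% of their change in bond order. The calculation also assigns a synchronicity of 0.92 at the transition state, and the path has a single stage. On the position of the saddle point along the path, the blind forecast that the transition state would be late holds: the transition state is late.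

The charges tell where the electrons go during the migration. The nitrogen is found as N1 with a charge of -0.23 e at the reactant end of the path and as N1 with a charge of -0.05 e at the transition state. The carbon left behind is found as C5 with a charge of 0.08 e at the reactant end of the path and as C5 with a charge of -0.02 e at the transition state. The migrating carbon itself is C2 with a charge of 0.03 e at the reactant end of the path and C2 with a charge of 0.11 e at the transition state.

What remains is the energy, and a convention is needed for it: the level is ωB97M-V/def2-TZVP//B3LYP-D3(BJ)/def2-SVP in the gas phase and the energies are given in electronic energy, unless something else is named; a barrier is counted from the minimum at the reactant end of the path. For the product, the computed result is a reaction energy of 59.6 kcal/mol in electronic energy between the minima at the two ends of the path at ωB97M-V/def2-TZVP//B3LYP-D3(BJ)/def2-SVP in the gas phase. The height of the saddle point was evaluated with three functionals on the same geometries. The functional of the geometry optimisation yields a 76.7 kcal/mol barrier in electronic energy above the minimum at the reactant end of the path at B3LYP-D3(BJ)/def2-SVP in the gas phase. A second functional yields a 79.1 kcal/mol barrier in electronic energy above the minimum at the reactant end of the path at M06-2X/def2-TZVP//B3LYP-D3(BJ)/def2-SVP in the gas phase. The third functional yields an 82.1 kcal/mol barrier in electronic energy above the minimum at the reactant end of the path at ωB97M-V/def2-TZVP//B3LYP-D3(BJ)/def2-SVP in the gas phase. The blind forecast of 48.0 kcal/mol for the barrier in electronic energy above the minimum at the reactant end of the path at ωB97M-V/def2-TZVP//B3LYP-D3(BJ)/def2-SVP in the gas phase was 34.1 kcal/mol too low.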